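On seeing the structures, the forecaster thought of a shift of a carbon group from one carbon to its neighbour. The reactant `[H]/[O+:9]=[C-:8]/[CH:1](C)/[C:7](N)=C(\C)O` has C8 drawn with a formal negative charge and O9, which carries a hydrogen, with a formal positive charge. C8 is bonded to C1. C1 bears a methyl group, a hydrogen and C7, and C7 bears an amino group and is doubly bonded to a carbon that carries a methyl group and a hydroxyl group. In the product `C/C(O)=[C:7](N)\[C:8]([OH:9])=[CH:1]/C` the alkenyl carbon C7 sits on C8. The C8-C7 bond forms and the C7-C1 bond breaks. In the drawn structures C8-C1 rises to a double bond and C8-O9 drops to a single bond.

The forecaster reasoned that an alkenyl group with an amino substituent should migrate readily, since its pi system could bridge both carbons in a three-membered cyclic arrangement. It reasoned further that the hydroxyl group on C8 would stabilise the starting carbon centre and so should add to the barrier. Weighing the two influences, the forecaster expected a barrier below that of a hydrogen shift in a simple relative of this reactant. The forecaster judged the product to be a very stable conjugated arrangement, so the step should release much energy. From that the forecaster inferred that the transition state would be early and would look like the reactant. The breaking bond was expected to be only moderately stretched, and the forming bond was expected to be still clearly longer than a full bond.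

The geometry comes before the energy. Three of the four labelled atoms, C1, C7 and C8, form a ring at the saddle point, and the changing bond to O9 lies outside it. The optimised saddle point is characterised by a single imaginary frequency of 447i cm-1. For the new bond, the optimised structure has C8-C7 at 1.61 Å at the transition state, to be set beside C8-C7 at 1.48 Å at the product end of the path. The blind forecast of 2.05 Å for C8-C7 at the transition state came out 0.44 Å too long. The old bond starts with C7-C1 at 1.52 Å at the reactant end of the path, and the calculation finds C7-C1 at 1.80 Å at the transition state. On this distance, the forecast of 1.85 Å for C7-C1 came out 0.05 Å too long, which counts as a hit.

The motion along the imaginary mode can be divided between these two bonds: of the stretching of the two forming and breaking bonds in the imaginary mode, C7-C1 makes up 83%.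

How far has each bond come at this point? A convention is needed for that: by bond order is meant the Wiberg bond order in the IAO basis, by charge the IAO charge, at B3LYP-D3(BJ)/def2-SVP. The migrating carbon shows a bond order of 0.76 for C8-C7 at the transition state and a bond order of 0.52 for C7-C1. Expressed as progress, C8-C7 stands at 71% of its change in bond order, while C7-C1 stands at 46% of its change in bond order. The two bonds that only change their order show a bond order of 1.28 for C8-C1 and a bond order of 1.02 for C8-O9. Over the migration as a whole, on average the two forming and breaking bonds stand at 58% of their change in bond order. As to where the saddle point lies on the path, the blind forecast that the transition state would be early does not hold: this is a central transition state.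

There remains the energy, and its convention is stated once: barriers are counted from the minimum at the reactant end of the path; unless something else is named they are given in electronic energy, in the gas phase, at ωB97M-V/def2-TZVP//B3LYP-D3(BJ)/def2-SVP. The two minima are connected by a -44.8 kcal/mol reaction energy in electronic energy between the minima at the two ends of the path at ωB97M-V/def2-TZVP//B3LYP-D3(BJ)/def2-SVP in the gas phase. The climb to the three-membered saddle point comes out as a barrier in electronic energy above the minimum at the reactant end of the path at ωB97M-V/def2-TZVP//B3LYP-D3(BJ)/def2-SVP in the gas phase that comes to 24.5 kcal/mol. The blind forecast of 14.0 kcal/mol for the barrier in electronic energy above the minimum at the reactant end of the path at ωB97M-V/def2-TZVP//B3LYP-D3(BJ)/def2-SVP in the gas phase came out 10.5 kcal/mol too low.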